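Which groups sit on the reacting atoms? In `C[C:9](=[O:8])[CH:1]=[C:4]=[O:6]` a methyl group stands on C9, whose oxygen is O8; C1 carries one hydrogen and links C9 to C4, the middle carbon of the cumulated unit that ends in O6. In `C/[N:5]=[CH:3]/c1ccccc1` the nitrogen N5 bears a methyl group and C3 bears a phenyl ring and one hydrogen.

What has to happen to reach `C[C:9]1=[CH:1][C:4](=[O:6])[N:5](C)[C@@H:3](c2ccccc2)[O:8]1`? O8-C3 forms and C4-N5 forms, so a six-membered ring closes. Within it C9-C1 rises to a double bond, while O8-C9, C1-C4 and C3-N5 each drop to a single bond. O6 stays outside the ring on C4, next to N5.

How high would the climb be, judged from the structures alone? The forecaster reasoned that C4 is strongly electrophilic and that the methyl group makes N5 a good nucleophile. It reasoned that the nitrogen lone pair could enter the in-plane orbital at C4 and that the lone pair of O8 could reach C3 in the same plane. Approaches of that sort should have low intrinsic barriers, in the forecaster's view. The phenyl ring was expected to stabilise the positive charge that would develop on C3.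

How much energy would be set free? The forecaster argued that a cumulated double bond and the imine pi bond would be exchanged for two sigma bonds, an amide-type carbonyl and a conjugated enol ether. It expected a strongly negative reaction energy.

From where are the energies counted? As a convention, barriers are counted from the separated molecules; unless something else is named they are given in electronic energy, in the gas phase, at ωB97M-V/def2-TZVP//B3LYP-D3(BJ)/def2-SVP.

What does the saddle point cost? The calculation finds a barrier in electronic energy above the separated molecules at ωB97M-V/def2-TZVP//B3LYP-D3(BJ)/def2-SVP in the gas phase that comes to 0.4 kcal/mol. The blind forecast of 11.0 kcal/mol for the barrier in electronic energy above the separated molecules at ωB97M-V/def2-TZVP//B3LYP-D3(BJ)/def2-SVP in the gas phase lies 10.6 kcal/mol over the calculated value.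

Where does the product lie? The ring closure comes with a -35.9 kcal/mol reaction energy in electronic energy between the separate, relaxed molecules of the two sides at ωB97M-V/def2-TZVP//B3LYP-D3(BJ)/def2-SVP in the gas phase. For this quantity, the blind forecast of -34.0 kcal/mol for the reaction energy in electronic energy between the separate, relaxed molecules of the two sides at ωB97M-V/def2-TZVP//B3LYP-D3(BJ)/def2-SVP in the gas phase lies 1.9 kcal/mol over the calculated value and counts as a hit.

What do other levels make of the same saddle point? On the geometries optimised at B3LYP-D3(BJ)/def2-SVP, the saddle point's and those of the minima on both sides, the barrier in electronic energy above the separated molecules in the gas phase comes to -4.6 kcal/mol at B3LYP-D3(BJ)/def2-SVP, 4.1 kcal/mol at B3LYP/6-31G(d), -0.9 kcal/mol at B3LYP-D3(BJ)/def2-TZVP, -0.1 kcal/mol at ωB97X-D/6-311+G(d,p) and 0.4 kcal/mol at ωB97M-V/def2-TZVP. Each can be held against the level of the geometry: set against B3LYP-D3(BJ)/def2-SVP, B3LYP/6-31G(d)//B3LYP-D3(BJ)/def2-SVP raises the barrier, counted from the separated molecules, by 8.8 kcal/mol, both in electronic energy in the gas phase. With the wider basis, set against B3LYP-D3(BJ)/def2-SVP, B3LYP-D3(BJ)/def2-TZVP//B3LYP-D3(BJ)/def2-SVP raises the barrier, counted from the separated molecules, by 3.7 kcal/mol, both in electronic energy in the gas phase. Likewise, set against B3LYP-D3(BJ)/def2-SVP, ωB97X-D/6-311+G(d,p)//B3LYP-D3(BJ)/def2-SVP raises the barrier, counted from the separated molecules, by 4.6 kcal/mol, both in electronic energy in the gas phase.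

What does a surrounding medium do? For toluene, going from the gas phase to a conductor-like polarizable continuum model of toluene at B3LYP-D3(BJ)/def2-SVP, in electronic energy, raises the barrier, counted from the separated molecules, by 1.3 kcal/mol, and going from the gas phase to the SMD (solvation model based on density) continuum model of toluene at B3LYP-D3(BJ)/def2-SVP, in electronic energy, raises the barrier, counted from the separated molecules, by 1.2 kcal/mol. For acetonitrile, going from the gas phase to a conductor-like polarizable continuum model of acetonitrile at B3LYP-D3(BJ)/def2-SVP, in electronic energy, raises the barrier, counted from the separated molecules, by 2.6 kcal/mol, and going from the gas phase to the SMD (solvation model based on density) continuum model of acetonitrile at B3LYP-D3(BJ)/def2-SVP, in electronic energy, raises the barrier, counted from the separated molecules, by 2.4 kcal/mol.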